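I start from the drawing: `CO/[CH:4]=[CH:2]/[CH:8]=[CH:5]/COC/[CH:9]=[CH:1]/C>>CO[C@H:4]1[C@H:1](C)[C@H:9]2COC[C@H:5]2[CH:8]=[CH:2]1`. C4 carries a methoxy group. C4, C2, C8 and C5 form a chain that holds two double bonds, one at each end. C5 carries a methylene group, and from there an ether oxygen and a second methylene group reach C9. C9 is double-bonded to C1, and C1 carries a methyl group. So the methoxy group sits on one reacting end, the methyl group sits on another, and the tether joins the remaining two.

As drawn, from left to right, this step is an intramolecular Diels-Alder reaction.

I count the changes. C5-C9 forms. C4-C1 forms. C2-C4 drops to a single bond, C5-C8 drops to a single bond, C9-C1 drops to a single bond, and C8-C2 rises to a double bond. The product has a six-membered carbon ring fused to a five-membered ring that holds the oxygen.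

Now I ask how high the barrier is. One saddle point can be quoted in several kinds of energy. Which number do I mean when I say barrier? I fix the setting, unless another is named: electronic energy, ωB97M-V/def2-TZVP//B3LYP-D3(BJ)/def2-SVP, the gas phase, with a barrier measured from the reactant at its lowest located minimum.

The step faces a barrier that comes to 28.2 kcal/mol in electronic energy above the reactant at its lowest located minimum at ωB97M-V/def2-TZVP//B3LYP-D3(BJ)/def2-SVP in the gas phase. I move to the next kind of energy. Zero-point energy brings a barrier that comes to 28.8 kcal/mol in electronic energy with zero-point energy above the reactant at its lowest located minimum at ωB97M-V/def2-TZVP//B3LYP-D3(BJ)/def2-SVP in the gas phase. Enthalpy comes next, with a barrier that comes to 27.5 kcal/mol in enthalpy above the reactant at its lowest located minimum at ωB97M-V/def2-TZVP//B3LYP-D3(BJ)/def2-SVP in the gas phase.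

The next activation term is the one that enters the rate of the step: the reversible work, at fixed temperature and pressure, of taking the reactant to the saddle point. I take the harmonic treatment first, which gives a barrier that comes to 32.1 kcal/mol in free energy (harmonic, 1 atm) above the reactant at its lowest located minimum at ωB97M-V/def2-TZVP//B3LYP-D3(BJ)/def2-SVP in the gas phase. I switch the treatment of the low modes and note a barrier that comes to 31.0 kcal/mol in free energy (low modes after Grimme, 1 atm) above the reactant at its lowest located minimum at ωB97M-V/def2-TZVP//B3LYP-D3(BJ)/def2-SVP in the gas phase.

The standard state is the last thing I change. The harmonic treatment now gives a barrier that comes to 32.1 kcal/mol in free energy (harmonic, 1 M) above the reactant at its lowest located minimum at ωB97M-V/def2-TZVP//B3LYP-D3(BJ)/def2-SVP in the gas phase. The low modes after Grimme give a barrier that comes to 31.0 kcal/mol in free energy (low modes after Grimme, 1 M) above the reactant at its lowest located minimum at ωB97M-V/def2-TZVP//B3LYP-D3(BJ)/def2-SVP in the gas phase.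

Where does the step lead? The path closes with a reaction energy of -31.2 kcal/mol in electronic energy between the minima at the two ends of the path at B3LYP-D3(BJ)/def2-SVP in the gas phase. The step delivers a reaction energy of -36.7 kcal/mol in electronic energy between the minima at the two ends of the path at ωB97M-V/def2-TZVP//B3LYP-D3(BJ)/def2-SVP in the gas phase.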